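Read the structure first: in `CC/[C:7]([CH:4]=[CH2:8])=[CH:1]/[CH:2]=[CH:9]\[CH3:6]` the hydrogen that moves, H6, sits on the methyl carbon C6. C6 hangs on C9, and C9 is joined through C2 to C1, which is doubly bonded to C7. C7 carries an ethyl group and a vinyl group. The vinyl group is made of C4 and its bare methylene end, C8.

Where can H6 go? Both paths break H6-C6, and in both C6-C9 rises to a double bond, C9-C2 drops to a single bond, C2-C1 rises to a double bond and C1-C7 drops to a single bond. In the one-five hydrogen shift to Z-alkene, H6-C7 forms, and C7 ends as a saturated carbon holding the former H6, C1, the ethyl group and the vinyl group. Its reaction is `C=C/[C:7](CC)=[CH:1]\[CH:2]=[CH:9]/[CH3:6]>>C=C[C@@H:7](CC)/[CH:1]=[CH:2]\[CH:9]=[CH2:6]`. In the one-seven hydrogen shift to ZZ-alkenes, C7-C4 rises to a double bond, C4-C8 drops to a single bond and H6-C8 forms. Its reaction is `CC/[C:7]([CH:4]=[CH2:8])=[CH:1]/[CH:2]=[CH:9]\[CH3:6]>>CC[C:7](=[CH:4]/[CH3:8])/[CH:1]=[CH:2]\[CH:9]=[CH2:6]`.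

Which of the two should have the lower barrier? The forecaster expected the one-five array to be tight, with the angle at H6 compressed. The forecaster pictured the one-seven array as a relaxed helical coil that would keep the pi overlap along the chain. It thought that the heavily substituted C7 would be a poor landing point for H6. It reasoned that the one-five product would surrender conjugation, and it argued that the one-seven product would regenerate a conjugated triene. The forecaster expected that the one-seven shift would have the lower barrier, and it also guessed a size for the gap.

The level is ωB97M-V/def2-TZVP//B3LYP-D3(BJ)/def2-SVP in the gas phase and the energies are given in electronic energy, unless something else is named; a barrier is counted from the reactant at its lowest located minimum. The blind forecast that the one-seven hydrogen shift to ZZ-alkenes path would have the lower barrier holds: the barrier in electronic energy above the reactant at its lowest located minimum at ωB97M-V/def2-TZVP//B3LYP-D3(BJ)/def2-SVP in the gas phase on the one-five hydrogen shift to Z-alkene path, 43.6 kcal/mol, is higher than that on the one-seven hydrogen shift to ZZ-alkenes path, 28.8 kcal/mol. On the size of the gap, the blind forecast of 8.0 kcal/mol for the gap by which the one-seven hydrogen shift to ZZ-alkenes path would lie below the other, both barriers taken in electronic energy above the reactant at its lowest located minimum at ωB97M-V/def2-TZVP//B3LYP-D3(BJ)/def2-SVP in the gas phase, came out 6.8 kcal/mol too small.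

Side by side, the barrier in electronic energy above the reactant at its lowest located minimum at ωB97M-V/def2-TZVP//B3LYP-D3(BJ)/def2-SVP in the gas phase of the one-five hydrogen shift to Z-alkene path lies 14.8 kcal/mol above that of the one-seven hydrogen shift to ZZ-alkenes path, and the one-seven hydrogen shift to ZZ-alkenes path is favoured over the one-five hydrogen shift to Z-alkene path, of the paths computed. The barrier in electronic energy above the reactant at its lowest located minimum at B3LYP-D3(BJ)/def2-SVP in the gas phase on the one-seven hydrogen shift to ZZ-alkenes path, 22.9 kcal/mol, is lower than that on the one-five hydrogen shift to Z-alkene path, 41.9 kcal/mol. Where the two products stand against the reactant is a separate question: the reaction energy in electronic energy between the separate, relaxed molecules of the two sides at ωB97M-V/def2-TZVP//B3LYP-D3(BJ)/def2-SVP in the gas phase on the one-five hydrogen shift to Z-alkene path, 5.5 kcal/mol, is higher than that on the one-seven hydrogen shift to ZZ-alkenes path, 0.8 kcal/mol.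

What do the two saddle points look like? By bond order is meant the Wiberg bond order in the IAO basis, at B3LYP-D3(BJ)/def2-SVP. The transition state is central in both paths, and the two paths are about the same in the mean share of their change in bond order that the two forming and breaking bonds have made and the synchronicity, all at the transition state.

What differs lies in the lengths around H6. On the one-five path the optimised structure shows lengths of 1.48 Å for H6-C7 and 1.43 Å for H6-C6 at the transition state of the one-five hydrogen shift to Z-alkene path. On the one-seven path the saddle point has lengths of 1.38 Å for H6-C8 and 1.37 Å for H6-C6 at the transition state of the one-seven hydrogen shift to ZZ-alkenes path, and H6-C6 and H6-C8 are about equally far along at the transition state of the one-seven hydrogen shift to ZZ-alkenes path. Across the pair, H6-C6 at the transition state of the one-seven hydrogen shift to ZZ-alkenes path, 1.37 Å, is shorter than that bond at the transition state of the one-five hydrogen shift to Z-alkene path, 1.43 Å.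

Does the H6-C6 distance at the transition state go along with the barrier here?

In this pair the lower barrier in electronic energy above the reactant at its lowest located minimum at ωB97M-V/def2-TZVP//B3LYP-D3(BJ)/def2-SVP in the gas phase goes with the shorter H6-C6 distance at the transition state.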